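In `Br[C@@H:6]1[CH2:3][CH:8]=[N:5]1>>Br/[CH:6]=[N:5]/[CH:8]=[CH2:3]` the bond that has to be broken is C3-C6, and no bond has to be made between atoms that are apart in the reactant. As drawn, from left to right, this step is a four-electron ring opening of a 1-azetine. The reactant is a four-membered cyclic imine: its ring runs from C6 to C3, on to C8 and N5, and back to C6, and its one double bond, C8-N5, lies in that ring. The product is an open chain that runs C6, N5, C8, C3, with a double bond at each end of the chain and a single bond in the middle. C3-C6 breaks. C3-C8 rises to a double bond. N5-C6 rises to a double bond. C8-N5 drops to a single bond. All four of these bonds belong to the ring as drawn. C3 and C6, neighbours in the ring, become the two termini of the chain, with N5 and C8 between them.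

Bromine is the one substituent in this step other than hydrogen. It sits on C6, one of the two atoms of the bond that breaks, and C6 also carries one hydrogen. C3, the other atom of that bond, is a methylene carbon with two hydrogens and no other group. C8 carries one hydrogen. N5 carries neither hydrogen nor any other group, in the reactant or in the product. The carbon-bromine bond stands in both structures, and no hydrogen changes its atom: in the product C6 and C8 still have one each, and C3 is a terminal methylene group. C8 and C3 make up a vinyl group on N5, and the bromine-bearing carbon C6 is the imine carbon of the product.

C6 is drawn as a stereocentre in the reactant, with its configuration specified. In the product C6 is a doubly bonded carbon and that stereocentre is gone; the drawing gives a defined geometry at the N5-C6 double bond instead, with the bromine and C8 on opposite sides of it.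

Counted from the minimum at the reactant end of the path, the energies are electronic, at B3LYP-D3(BJ)/def2-SVP in the gas phase; how far a bond has come is measured by the share made of its change in Wiberg bond order from end to end of the path. This step's barrier is 29.4 kcal/mol and its reaction energy -8.9 kcal/mol. The saddle point in numbers: C3-C6 2.08 Å (bond order 0.57). There the breaking bond has come 46% of its way; in its class, 284 steps computed alike, the median is 46% and eight of ten lie between 44% and 50%: this step lies inside that span. Cut in two at their median reaction energy, -6.2 kcal/mol, these steps part so: the more downhill half has its saddle points at a median of 45%, the other half at 47%: in this class the bonds have come less far at the saddle points of the more downhill steps; this step is of the more downhill half. Three classes computed alike, in the order of their median reaction energies, each with that median and with the median of how far the bonds have come at its saddle points: 166 steps of the kind a 1,3-dipolar cycloaddition of a nitrile ylide to an alkene: -61.9 kcal/mol, 23%; 342 steps of the kind a [2+2] cycloaddition of a ketene with a carbonyl compound to a beta-lactone: -30.7 kcal/mol, 34%; this step's own class, 284 steps: -6.2 kcal/mol, 46%. On a next step of this step's class allow for 4 points to either side of the class's median: eight of ten or more of its steps lie within that; less far the more downhill that next step is. At the more reliable ωB97M-V/def2-TZVP the median reaction energy for the 1,3-dipolar cycloaddition of a nitrile ylide to an alkene would be about -70 kcal/mol in place of -61.9 kcal/mol.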